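`COC(=O)[C:6](/[CH:4]=[N:2]/C(F)F)=[N+:7]=[N-:8]`

Which bonds get made and broken among N2, C4, C6, N7 and N8 in `COC(=O)[C:6](/[CH:4]=[N:2]/C(F)F)=[N+:7]=[N-:8]>>COC(=O)[c:6]1[cH:4][n:2](C(F)F)[n:8][n:7]1`? As drawn, from left to right, this step is a ring closure of an alpha-diazoimine to a 1,2,3-triazole. N2-N8 forms, and it is the one bond to make; nothing has to break outright. Now the reactant, `COC(=O)[C:6](/[CH:4]=[N:2]/C(F)F)=[N+:7]=[N-:8]`, atom by atom, for my own later use. It's an open chain. C6 is the diazo carbon and carries the methyl ester group, N7 and C4. N7 has the formal positive charge, and N8, the terminal nitrogen, has the formal negative one. C4 bears one hydrogen and is double-bonded to N2, the imine nitrogen, and N2 carries the difluoromethyl group. N2 and N8 are the two ends of the reacting chain, so joining them closes a ring. With the ring drawn in alternating bonds, N2-C4 and C6-N7 drop to single bonds, C4-C6 rises to a double bond, and N7-N8 stays double. New in the product, `COC(=O)[c:6]1[cH:4][n:2](C(F)F)[n:8][n:7]1`, is a five-membered ring of C6, C4, N2, N8 and N7, with N2 now bonded to N8 and no formal charges left. Both barriers are electronic energies in the gas phase, counted from the reactant at its lowest located minimum, on geometries from B3LYP-D3(BJ)/def2-SVP. Between B3LYP-D3(BJ)/def2-SVP and ωB97M-V/def2-TZVP this step's barrier moves by +1.9 kcal/mol: from 10.1 kcal/mol to 12.0 kcal/mol. Computed alike, 92 steps of its class show a median move of +2.0 kcal/mol; eight of ten moves range from +0.6 kcal/mol to +2.6 kcal/mol: this step lies inside that span. What to allow for on a next step of this class computed alike: 1.4 kcal/mol around the barrier at B3LYP-D3(BJ)/def2-SVP with the class's median added, as in eight of ten or more of these steps. The bare distance between this step's two barriers is 1.9 kcal/mol; adding the median gives 12.1 kcal/mol and leaves 0.1 kcal/mol: within the allowance. This step is itself among the 92 steps counted.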